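How high is the barrier of this step, when I keep seeing several numbers for one saddle point?

Begin with the drawing: `CC(C)O[C:6](=[O:1])[CH:7]=[C:8]=[O:4].FC(F)(F)[C:5]#[CH:10]>>CC(C)O[c:6]1[o:1][c:5](C(F)(F)F)[cH:10][c:8](=[O:4])[cH:7]1`. An isopropoxy group sits on C6, the carbon that also carries O1 and C7. C7 is joined to C8, which carries O4. On the alkyne a trifluoromethyl group sits on C5, and C10 carries a hydrogen. As drawn, from left to right, this step is a [4+2] cycloaddition of an alpha-oxoketene with an alkyne to a 4H-pyran-4-one. Two bonds form: O1-C5 and C8-C10.

What should such a step cost? The forecaster expected the isopropoxy group to make the four-atom unit less eager toward an electron-poor partner. The forecaster thought that C8 would want electron density from C10, and that the trifluoromethyl group would pull density out of the triple bond. It expected this pairing to be mismatched and the barrier to sit above that of a plain alkyne. It judged alkynes to be stiffer and less polarizable partners than alkenes. The forecaster reasoned that swapping a cumulated ketene and a triple bond for two new bonds and a conjugated ring should make the step downhill.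

Now for the figures. Barriers are counted from the separated molecules; unless something else is named they are given in electronic energy, in the gas phase, at ωB97M-V/def2-TZVP//B3LYP-D3(BJ)/def2-SVP. The saddle point stands at a 25.0 kcal/mol barrier in electronic energy above the separated molecules at ωB97M-V/def2-TZVP//B3LYP-D3(BJ)/def2-SVP in the gas phase. The blind forecast of 27.0 kcal/mol for the barrier in electronic energy above the separated molecules at ωB97M-V/def2-TZVP//B3LYP-D3(BJ)/def2-SVP in the gas phase came out 2.0 kcal/mol too high, which counts as a hit.

That is one number of several for the same structure. First comes a 25.7 kcal/mol barrier in electronic energy with zero-point energy above the separated molecules at ωB97M-V/def2-TZVP//B3LYP-D3(BJ)/def2-SVP in the gas phase. Next stands a 25.3 kcal/mol barrier in enthalpy above the separated molecules at ωB97M-V/def2-TZVP//B3LYP-D3(BJ)/def2-SVP in the gas phase.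

The free energy of activation is the free-energy difference between the saddle point and the separated molecules. Its first form is a 38.1 kcal/mol barrier in free energy (harmonic, 1 atm) above the separated molecules at ωB97M-V/def2-TZVP//B3LYP-D3(BJ)/def2-SVP in the gas phase. Another standard state gives a 36.2 kcal/mol barrier in free energy (harmonic, 1 M) above the separated molecules at ωB97M-V/def2-TZVP//B3LYP-D3(BJ)/def2-SVP in the gas phase. Turning to the low modes, we reach a 39.0 kcal/mol barrier in free energy (low modes after Grimme, 1 atm) above the separated molecules at ωB97M-V/def2-TZVP//B3LYP-D3(BJ)/def2-SVP in the gas phase. The last of this family is a 37.1 kcal/mol barrier in free energy (low modes after Grimme, 1 M) above the separated molecules at ωB97M-V/def2-TZVP//B3LYP-D3(BJ)/def2-SVP in the gas phase.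

Now keep the geometries and change the method. The barrier in electronic energy above the separated molecules in the gas phase, always with the saddle point and the minima on both sides as optimised at B3LYP-D3(BJ)/def2-SVP, comes to 16.7 kcal/mol at B3LYP-D3(BJ)/def2-SVP, 21.8 kcal/mol at B3LYP-D3(BJ)/def2-TZVP, 25.3 kcal/mol at M06-2X/6-311+G(d,p), 26.4 kcal/mol at M06-2X/def2-TZVP and 25.0 kcal/mol at ωB97M-V/def2-TZVP. Taking the shifts one at a time, set against B3LYP-D3(BJ)/def2-SVP, B3LYP-D3(BJ)/def2-TZVP//B3LYP-D3(BJ)/def2-SVP raises the barrier, counted from the separated molecules, by 5.1 kcal/mol, both in electronic energy in the gas phase. Next, set against B3LYP-D3(BJ)/def2-SVP, M06-2X/6-311+G(d,p)//B3LYP-D3(BJ)/def2-SVP raises the barrier, counted from the separated molecules, by 8.6 kcal/mol, both in electronic energy in the gas phase. Finally, set against B3LYP-D3(BJ)/def2-SVP, M06-2X/def2-TZVP//B3LYP-D3(BJ)/def2-SVP raises the barrier, counted from the separated molecules, by 9.7 kcal/mol, both in electronic energy in the gas phase.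

Follow the step on to its product, `CC(C)Oc1cc(=O)cc(C(F)(F)F)o1`. The path ends with a reaction energy in electronic energy between the minima at the two ends of the path at ωB97M-V/def2-TZVP//B3LYP-D3(BJ)/def2-SVP in the gas phase that comes to -42.0 kcal/mol. The same path also has a reaction energy in electronic energy between the minima at the two ends of the path at B3LYP-D3(BJ)/def2-SVP in the gas phase that comes to -46.4 kcal/mol. The molecules themselves show a reaction energy in electronic energy between the separate, relaxed molecules of the two sides at ωB97M-V/def2-TZVP//B3LYP-D3(BJ)/def2-SVP in the gas phase that comes to -45.4 kcal/mol. The blind forecast of -55.0 kcal/mol for the reaction energy in electronic energy between the separate, relaxed molecules of the two sides at ωB97M-V/def2-TZVP//B3LYP-D3(BJ)/def2-SVP in the gas phase came out 9.6 kcal/mol too low.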